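In the reactant `Fc1c(F)c(F)c([C:3]2=[CH:7][CH:9]=[CH:5][C@H:1]2[SiH3:8])c(F)c1F`, the saturated ring carbon C1 carries a silyl group, bonded through the silicon atom Si8, and one hydrogen. One ring neighbour of C1, the carbon C3, carries a pentafluorophenyl group. The other ring neighbour, C5, carries one hydrogen. The two remaining ring carbons, C7 and C9, also carry one hydrogen each; C7 is bonded to C3, and C9 stands between C7 and C5. The molecule is thus a cyclopentadiene: a five-membered carbon ring with two carbon-carbon double bonds and one saturated carbon. Its aryl substituent is a six-membered aromatic carbon ring with five fluorine atoms, attached to the five-membered ring through its remaining carbon. The silyl group moves around the ring from C1 to C5, the ring neighbour of C1 that bears a hydrogen and no aryl group: Si8-C1 breaks and Si8-C5 forms in the same step. The ring bonds change with it: C1-C3 rises to a double bond, C9-C7 rises to a double bond, C5-C9 drops to a single bond and C7-C3 drops to a single bond. The pentafluorophenyl ring and its five fluorine atoms stay as drawn in the reactant. The product `Fc1c(F)c(F)c([C:3]2=[CH:1][C@H:5]([SiH3:8])[CH:9]=[CH:7]2)c(F)c1F` is again a cyclopentadiene. Its saturated ring carbon is now C5, which carries the silyl group and one hydrogen and has C1 and C9 as ring neighbours. C1 keeps its hydrogen and now stands in a double bond to C3. The pentafluorophenyl group remains on C3, and C1 lies between C3 and the silyl-bearing carbon C5. C7 and C9 keep their hydrogens and are joined by the second double bond of the product ring.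
For this reaction's class there is a card, counted over 43 reactions that we computed ourselves; as drawn, each is a [1,5]-sigmatropic shift of a silyl group around a cyclopentadiene ring, and each has a path that joins its two ends; all of them are computed here along the path that moves the silyl group from the saturated ring carbon to the neighbouring ring carbon on the side away from the ring's other group, and start from a 5-(dimethylsilyl)cyclopentadiene with a group at position 1, a 5-silylcyclopentadiene with a group at position 1 or a 5-(trimethylsilyl)cyclopentadiene with a group at position 1; the same holds of this reaction, which is not one of them. The level is ωB97M-V/def2-TZVP//B3LYP-D3(BJ)/def2-SVP in the gas phase, the energies are electronic, and a barrier counts from the minimum at the reactant end of the path. On the card the middle eight tenths of the barriers run from 12.3 kcal/mol to 14.3 kcal/mol, around a median of 12.8 kcal/mol: that median is the estimate for this reaction. With each member left out in turn, the median of the others misses its barrier by 0.7 kcal/mol on the mean and comes within two kcal/mol for 91% of them. Computed for this reaction itself, the barrier is 12.7 kcal/mol. That lies inside the span of the card's middle eight tenths. The estimate is 0.1 kcal/mol too high; this miss is smaller than the card's mean error, 0.7 kcal/mol. At the saddle point, Si8-C5: between 2.14 Å and 2.20 Å in eight of ten of the card's reactions, 2.15 Å in their median, which is the estimate, 2.16 Å in the calculation, 0.01 Å apart; Si8-C1: between 2.14 Å and 2.19 Å in eight of ten of the card's reactions, 2.16 Å in their median, which is the estimate, 2.16 Å in the calculation, 0.00 Å apart. The saddle point is central, judged by how far the bond changes have come.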